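Notes to self, structures first. The step: `COC(=O)C[N+:6](=[CH2:7])[O-:1].C=CC[CH:5]=[CH2:8]>>C=CC[C@@H:5]1[O:1][N:6](CC(=O)OC)[CH2:7][CH2:8]1`. N6 carries O1, C7 and a methylene that bears the ester group. C7 has only hydrogens on it. O1 has the formal negative charge and N6 the formal positive one. In the other partner, `C=CC[CH:5]=[CH2:8]`, two terminal double bonds sit on either side of one methylene, and the reacting one joins C5 and C8. C5 carries the allyl group, and C8 is the terminal carbon.

The step drawn here, read from left to right, is a 1,3-dipolar cycloaddition of a nitrone to an alkene.

Two bonds form: C7-C8 and O1-C5. C7-N6 drops to a single bond, and C8-C5 drops to a single bond. The product, `C=CC[C@H:5]1[CH2:8][CH2:7][N:6](CC(=O)OC)[O:1]1`, has a ring of five atoms, with the allyl group on C5 and the ester-bearing methylene on N6. The saddle point under study is the exo one.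

From these structures one would expect a reactive dipole meeting an unactivated alkene. The forecaster reasoned that two partners would lose translational and rotational freedom, and, mistakenly, that this would show up in the electronic barrier; it is an entropic cost, which shows up in the free-energy barrier instead. The forecaster also reasoned that two pi bonds would become two sigma bonds, and that the step should be strongly downhill.

Convention for everything below: unless the sentence names something else, read every energy as electronic energy at ωB97M-V/def2-TZVP on geometries from B3LYP-D3(BJ)/def2-SVP in the gas phase and every barrier as measured from the separated molecules.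

The calculation gives a barrier that comes to 9.9 kcal/mol in electronic energy above the separated molecules at ωB97M-V/def2-TZVP//B3LYP-D3(BJ)/def2-SVP in the gas phase. The blind forecast of 15.5 kcal/mol for the barrier in electronic energy above the separated molecules at ωB97M-V/def2-TZVP//B3LYP-D3(BJ)/def2-SVP in the gas phase lies 5.6 kcal/mol over the calculated value.

Next I go through the kinds of energy for this same saddle point. Zero-point energy comes first, with a barrier that comes to 11.7 kcal/mol in electronic energy with zero-point energy above the separated molecules at ωB97M-V/def2-TZVP//B3LYP-D3(BJ)/def2-SVP in the gas phase. Enthalpy is the next rung, and here the step has a barrier that comes to 11.0 kcal/mol in enthalpy above the separated molecules at ωB97M-V/def2-TZVP//B3LYP-D3(BJ)/def2-SVP in the gas phase.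

The free energy of activation is the free-energy difference between the saddle point and the separated starting molecules, at a chosen temperature and standard state.

With harmonic modes, the step shows a barrier that comes to 23.9 kcal/mol in free energy (harmonic, 1 atm) above the separated molecules at ωB97M-V/def2-TZVP//B3LYP-D3(BJ)/def2-SVP in the gas phase. Treating the low modes after Grimme leaves a barrier that comes to 24.9 kcal/mol in free energy (low modes after Grimme, 1 atm) above the separated molecules at ωB97M-V/def2-TZVP//B3LYP-D3(BJ)/def2-SVP in the gas phase. The standard state is the remaining choice, and the harmonic treatment then has a barrier that comes to 22.0 kcal/mol in free energy (harmonic, 1 M) above the separated molecules at ωB97M-V/def2-TZVP//B3LYP-D3(BJ)/def2-SVP in the gas phase. The Grimme treatment, with that same choice, ends at a barrier that comes to 23.0 kcal/mol in free energy (low modes after Grimme, 1 M) above the separated molecules at ωB97M-V/def2-TZVP//B3LYP-D3(BJ)/def2-SVP in the gas phase.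

Now the level of theory, with the geometries kept.

The barrier in electronic energy above the separated molecules in the gas phase, always with the saddle point and the minima on both sides as optimised at B3LYP-D3(BJ)/def2-SVP, comes to 3.8 kcal/mol at B3LYP-D3(BJ)/def2-SVP, 11.8 kcal/mol at B3LYP/6-31G(d), 3.1 kcal/mol at B3LYP-D3(BJ)/6-31G(d), 5.8 kcal/mol at M06-2X/6-31G(d) and 9.9 kcal/mol at ωB97M-V/def2-TZVP.

Pair by pair, starting from the geometry's own level, from B3LYP-D3(BJ)/def2-SVP to B3LYP/6-31G(d)//B3LYP-D3(BJ)/def2-SVP the barrier, counted from the separated molecules, rises by 8.0 kcal/mol; both barriers are in electronic energy in the gas phase. Next, from B3LYP-D3(BJ)/def2-SVP to B3LYP-D3(BJ)/6-31G(d)//B3LYP-D3(BJ)/def2-SVP the barrier, counted from the separated molecules, moves by 0.7 kcal/mol: the two values count as about the same; both barriers are in electronic energy in the gas phase. Last, from B3LYP-D3(BJ)/def2-SVP to M06-2X/6-31G(d)//B3LYP-D3(BJ)/def2-SVP the barrier, counted from the separated molecules, rises by 2.0 kcal/mol; both barriers are in electronic energy in the gas phase.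

Where the step leads: the ring product. The reaction has a -39.4 kcal/mol reaction energy in electronic energy between the separate, relaxed molecules of the two sides at ωB97M-V/def2-TZVP//B3LYP-D3(BJ)/def2-SVP in the gas phase. The blind forecast of -32.0 kcal/mol for the reaction energy in electronic energy between the separate, relaxed molecules of the two sides at ωB97M-V/def2-TZVP//B3LYP-D3(BJ)/def2-SVP in the gas phase lies 7.4 kcal/mol over the calculated value. The path's ends show a -34.6 kcal/mol reaction energy in electronic energy between the minima at the two ends of the path at ωB97M-V/def2-TZVP//B3LYP-D3(BJ)/def2-SVP in the gas phase. They also show a -29.3 kcal/mol reaction energy in electronic energy between the minima at the two ends of the path at B3LYP-D3(BJ)/def2-SVP in the gas phase.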